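Groups at the reacting carbons in `CO/[CH:2]=[CH:9]/[CH:7]=[CH:5]/C.N#C[C:1]#[CH:4]>>CO[C@@H:2]1[CH:9]=[CH:7][C@H:5](C)[C:1](C#N)=[CH:4]1`: a methoxy group on C2, a methyl group on C5, a cyano group on C1 and a hydrogen on C4. The step drawn here, read from left to right, is a Diels-Alder reaction with an alkyne as the dienophile. Left side, two molecules. One is an open chain with four carbons in its backbone, C2, C9, C7 and C5, carrying two double bonds, C2-C9 and C5-C7, both drawn trans and linked through the single bond C7-C9. Its partner is propiolonitrile, a terminal alkyne whose triple bond is C1-C4, with C4 as the end carbon. Right side, one molecule: a six-membered carbon ring, a cyclohexadiene, running C2, C9, C7, C5, C1, C4 and back to C2. Two bonds form, C5-C1 and C2-C4, and no bond breaks outright. C2-C9 drops to a single bond, C5-C7 drops to a single bond, and C7-C9 rises to a double bond. C1-C4, triple on the left, is a double bond in the ring. C2 and C5 are the two ring carbons with four single bonds each, and both are drawn with a defined configuration. By reaction energy is meant the difference between the separate, relaxed molecules of the two sides; the geometries come from B3LYP-D3(BJ)/def2-SVP and stay the same at both levels; the energies are electronic, in the gas phase. This step's reaction energy reads -50.1 kcal/mol at B3LYP/def2-SVP and -59.1 kcal/mol at B3LYP-D3(BJ)/def2-SVP: the reaction energy shifts by -9.0 kcal/mol. Over 121 counted steps of this class, the median shift is -8.6 kcal/mol, with eight of ten between -10.8 kcal/mol and -6.9 kcal/mol; this step, one of those counted, lies inside that span. For a further step in this class, take 8.6 kcal/mol off its reaction energy at B3LYP/def2-SVP to estimate the one at B3LYP-D3(BJ)/def2-SVP; 2.2 kcal/mol is the margin (how far that span reaches from its median); the margin tells how well the one level can stand in for the other in this class, not how accurate either is. Worked on this step, -50.1 kcal/mol less 8.6 kcal/mol makes -58.7 kcal/mol; the calculation at B3LYP-D3(BJ)/def2-SVP has -59.1 kcal/mol, a gap of 0.4 kcal/mol, inside the margin.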